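In the reaction `CS[C:3](=[S:5])[O:9][c:6]1ccccc1OC(C)C>>CS[C:3]([S:5][c:6]1ccccc1OC(C)C)=[O:9]`, C3 carries a methylthio group, the doubly bonded sulfur S5 and the oxygen O9. O9 links C3 to the ring carbon C6, and the ring atom next to C6 bears an isopropoxy group. As drawn, from left to right, this step is a 1,3 shift of an aryl group from oxygen to sulfur in O-aryl thiono compounds. The drawn structures settle the bookkeeping: C6-S5 forms and C6-O9 breaks, while O9-C3 rises to a double bond and C3-S5 drops to a single bond. The ring carbon C6 therefore has to pass from O9 to S5, and both of these atoms stay attached to C3 throughout.

What does the saddle point between these two structures look like, and how long are the two bonds at C6 there? The optimised structure has a single imaginary frequency of 573i cm-1 and places C6-S5 at 2.31 Å and C6-O9 at 1.88 Å at the transition state. For comparison, the reactant has a C6-O9 distance of 1.39 Å at the reactant end of the path, and the product has a C6-S5 distance of 1.78 Å at the product end of the path.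

By bond order is meant the Wiberg bond order in the IAO basis, by charge the IAO charge, at B3LYP-D3(BJ)/def2-SVP. How far has each bond at C6 come? The saddle point carries C6-S5 with a bond order of 0.52 at the transition state and C6-O9 with a bond order of 0.41. In terms of progress, C6-S5 stands at 51% of its change in bond order, and C6-O9 stands at 57% of its change in bond order. What is the state of the pair at C3, where the drawn double bond passes from sulfur to oxygen? That pair shows O9-C3 with a bond order of 1.44 and C3-S5 with a bond order of 1.32. Where between reactant and product does this point lie? The two forming and breaking bonds have made 54% of their change in bond order on average, and the transition state is central.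

Where does the electron density go as the ring carbon crosses over? The calculation has S5 with a charge of -0.16 e at the reactant end of the path, against S5 with a charge of -0.05 e at the transition state. The oxygen shows O9 with a charge of -0.29 e at the reactant end of the path, against O9 with a charge of -0.37 e at the transition state. The migrating carbon shows C6 with a charge of 0.16 e at the reactant end of the path, against C6 with a charge of 0.13 e at the transition state.

The path has a single stage. How high is the climb to the saddle point? The setting, unless another is named: electronic energy, ωB97M-V/def2-TZVP//B3LYP-D3(BJ)/def2-SVP, the gas phase, with a barrier measured from the minimum at the reactant end of the path. The step requires a 43.5 kcal/mol barrier above the minimum at the reactant end of the path, in electronic energy at ωB97M-V/def2-TZVP//B3LYP-D3(BJ)/def2-SVP in the gas phase. Where does the step end? It closes with a reaction energy of -15.5 kcal/mol between the minima at the two ends of the path, in electronic energy at ωB97M-V/def2-TZVP//B3LYP-D3(BJ)/def2-SVP in the gas phase.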